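The forecaster's first thought went to the ring closing in `Clc1cccc([N:6]=[N+:7]=[N-:2])c1.O=C1NC(=O)[CH:4]=[CH:1]1>>O=C1NC(=O)[C@H:4]2[N:2]=[N:7][N:6](c3cccc(Cl)c3)[C@@H:1]12`. As drawn, from left to right, this step is a 1,3-dipolar cycloaddition of an azide to an alkene. Partner A is `[N-:2]=[N+:7]=[N:6]c1cccc(Cl)c1`, which bears N2, N6 and N7, and partner B is `O=C1[CH:1]=[CH:4]C(=O)N1`, which bears C1 and C4. Two bonds form, N6-C1 and N2-C4, and a ring of five atoms closes through C1, C4, N2, N7 and N6. N6 carries the chlorophenyl ring, N2 is the free end of the azide chain, and C1 and C4 are the two alkene carbons of the other ring, each joined to a carbonyl carbon.

Which partner should give electrons and which should take them? The forecaster reasoned that the two carbonyl groups would leave the double bond strongly electron poor. It reasoned that the azide would then serve as the donor. The forecaster argued that any difference between the two new bonds would have to come from the azide, since the alkene half would offer two equivalent carbons.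

Which end of the azide should bond more readily? The forecaster mistook N2 for the more nucleophilic end, which in an azide is the substituted nitrogen, here N6. On that premise it expected N2-C4 to be the shorter bond at the transition state and N6-C1 the longer. The aryl group on N6 would also have to be pushed out of conjugation as that atom pyramidalized, and that should slow N6-C1 further.

How high should the climb be, and what should the saddle point look like? The forecaster reasoned that the linear azide would have to bend and that both partners would have to pucker, at a real cost. It argued that the electron-poor alkene would ease the climb compared with a plain alkene, but that the aryl azide would be no highly activated partner. The forecaster guessed a figure for the barrier above the complex of the two partners and a length for each forming bond. The forecaster pictured a transition state central in character, neither clearly early nor late.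

How long are the forming bonds at the saddle point? The optimised structure has N2-C4 at 2.15 Å at the transition state. The forecast of 2.15 Å for N2-C4 is exactly the calculated value and counts as a hit. The second new bond comes in with N6-C1 at 2.07 Å. The forecast of 2.30 Å for N6-C1 is 0.23 Å longer than the calculated value. The guess that N2-C4 would be the shorter forming bond does not hold. In the closed ring the calculation places N6-C1 at 1.46 Å at the product end of the path and N2-C4 at 1.48 Å.

How far has each bond come at the saddle point? Bond orders can answer that. Charges are IAO charges and bond orders are Wiberg bond orders in the IAO basis, at B3LYP-D3(BJ)/def2-SVP. N6-C1 stands at 37% of its change in bond order at the transition state, and N2-C4 stands at 36% of its change in bond order. On average the two forming bonds stand at 37% of their change in bond order. The blind forecast that the transition state would be central does not hold: the saddle point is early. The bond order of N6-C1 at the transition state, 0.36, and that of N2-C4, 0.36, are about the same. Within the partners' own bonds, the same structure has N6-N7 with a bond order of 1.40 at the transition state, C1-C4 with a bond order of 1.46 and N2-N7 with a bond order of 2.10. Along the path N6-C1 and N2-C4 change together, and along the path the bonds change in one stage.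

What passes between the two molecules on the way up? The frontier orbitals come next. The gap from the HOMO of partner A to the LUMO of partner B at B3LYP-D3(BJ)/def2-SVP, 3.7 eV, is smaller than the gap from the HOMO of partner B to the LUMO of partner A at B3LYP-D3(BJ)/def2-SVP, 6.3 eV. As for the charge at the saddle point, partner A has given up 0.03 e of charge at the transition state, and partner B has taken up 0.03 e of charge at the transition state.

That leaves the energies. The level is ωB97M-V/def2-TZVP//B3LYP-D3(BJ)/def2-SVP in the gas phase, the energies are given in electronic energy and a barrier is counted from the complex of the two partners, unless something else is named. For the whole step the calculation gives a -23.4 kcal/mol reaction energy at ωB97M-V/def2-TZVP//B3LYP-D3(BJ)/def2-SVP in the gas phase, in electronic energy, between the minima at the two ends of the path. Bending the two molecules into their saddle-point shapes comes at a price. The electronic distortion energy of partner B at B3LYP-D3(BJ)/def2-SVP in the gas phase, 7.5 kcal/mol, is smaller than that of partner A, 21.1 kcal/mol. Between the bent molecules the computed structure has an electronic interaction energy of -19.4 kcal/mol between the two distorted partners at the transition state at B3LYP-D3(BJ)/def2-SVP in the gas phase. The 21.1 kcal/mol of electronic energy to distort partner A, the 7.5 kcal/mol of electronic energy to distort partner B and the electronic interaction energy of -19.4 kcal/mol between them add up to the barrier of 9.2 kcal/mol in electronic energy above the separated molecules at B3LYP-D3(BJ)/def2-SVP in the gas phase. The climb from the complex comes out as a barrier of 21.0 kcal/mol at ωB97M-V/def2-TZVP//B3LYP-D3(BJ)/def2-SVP in the gas phase, in electronic energy, above the complex of the two partners. The blind forecast of 19.0 kcal/mol for the barrier in electronic energy above the complex of the two partners at ωB97M-V/def2-TZVP//B3LYP-D3(BJ)/def2-SVP in the gas phase lies 2.0 kcal/mol under the calculated value and counts as a hit.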